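`CC(C)(C=O)[c:3]1[n:6][s:4][c:1](=O)[o:7]1`

Question: in the reaction drawn here, what is each molecule on the two sides, and which bonds between labelled atoms are gone or new on the product side?

Answer: C3 carries a carbon substituent that bears two methyl groups and an aldehyde group, and C1 carries an exocyclic carbonyl oxygen, in the reaction `CC(C)(C=O)[c:3]1[n:6][s:4][c:1](=O)[o:7]1>>CC(C)(C=O)[C:3]#[N+:6][S-:4].O=[C:1]=[O:7]`.

The step drawn here, read from left to right, is a loss of carbon dioxide from a 1,3,4-oxathiazol-2-one to a nitrile sulfide.

The reactant `CC(C)(C=O)[c:3]1[n:6][s:4][c:1](=O)[o:7]1` is a neutral five-membered ring of two carbons, one nitrogen, one sulfur and one oxygen. In this ring, C3 is bonded to N6 and O7, C1 is bonded to S4 and O7, and N6 is bonded to S4.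

The nitrile sulfide `CC(C)([C:3]#[N+:6][S-:4])C=O` is an open chain: the carbon with the two methyl groups and the aldehyde group is bonded to C3, C3 to N6 and N6 to S4, and S4 is the end of the chain. N6 carries a formal plus charge and S4 a formal minus charge. The carbon dioxide `O=[C:1]=[O:7]` consists of C1 with two doubly bonded oxygens, one of which is O7.

Two bonds break: C3-O7 and S4-C1. No pair of atoms unbonded in the reactant is bonded in the products. C1-O7 rises to a double bond, and C3-N6 is drawn as a triple bond on the product side.

By reaction energy is meant the difference between the separate, relaxed molecules of the two sides; all energies are electronic energies in the gas phase; the geometries come from B3LYP-D3(BJ)/def2-SVP and stay the same at both levels.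

This step's reaction energy reads 11.0 kcal/mol at B3LYP/def2-SVP and 16.3 kcal/mol at B3LYP-D3(BJ)/def2-SVP, a shift of +5.3 kcal/mol.

In this class, with 261 steps counted, the shift has its median at +4.8 kcal/mol; +4.5 kcal/mol to +5.3 kcal/mol holds eight of ten; this step, one of those counted, lies at the upper end of that span.

With a further step of this class in hand, the reaction energy at B3LYP-D3(BJ)/def2-SVP is estimated as the one at B3LYP/def2-SVP plus 4.8 kcal/mol, usually to within 0.5 kcal/mol, that span's farthest reach from its median; the margin tells how well the one level can stand in for the other in this class, not how accurate either is.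

On this step: 11.0 kcal/mol plus 4.8 kcal/mol gives 15.8 kcal/mol; the value computed at B3LYP-D3(BJ)/def2-SVP is 16.3 kcal/mol, 0.5 kcal/mol away, inside the margin.

How often such an estimate holds was counted on some computed cases of the class; for further cases it may hold less often.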